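The ethyl member: `C/[N+:9]([CH2-:6])=[CH:8]/[C:5](C)=[O:4].CC[C:10]#[CH:7]>>CC[C:10]1=[CH:7][CH2:6][N:9](C)[C@@H:8]1[C:5](C)=[O:4]`

The trifluoromethyl member: `C/[N+:9]([CH2-:6])=[CH:8]/[C:5](C)=O.FC(F)(F)[C:10]#[CH:7]>>C[N:9]1[CH2:6][CH:7]=[C:10](C(F)(F)F)[C@@H:8]1[C:5](C)=O`

Taken from left to right as drawn, the one reaction is a 1,3-dipolar cycloaddition of an azomethine ylide to an alkyne and so is the other.

Both reactions use the same ylide, with a methyl group on N9, a methylene end at C6 and an acetyl group attached to C8 through C5. On the left of each arrow stand two molecules: this ylide and a terminal alkyne with its hydrogen on C7. On the right stands one molecule, a five-membered ring made up of N9, C6, C7, C10 and C8. Two bonds form, the same two in both members: C8-C10 and C6-C7. Nothing is cut apart, but C10-C7, a triple bond on the left, is a double bond on the right, and the ylide's double bond to nitrogen is a single bond in the ring. The plus charge on N9 and the minus charge on C6 are gone, and N9 ends as a neutral ring amine.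

The one change of group is on C10: the ethyl member has an ethyl group there, the trifluoromethyl member a trifluoromethyl group. On the left that group sits on an alkyne carbon, on the right on a ring carbon. On both sides it stands directly on an atom whose bonds change, C10 being one end of the new C8-C10 bond.

Two reaction energies within 1.0 kcal/mol of each other are too close to call; otherwise the more negative one is named as the lower; both reaction energies are defined alike: the difference between the separate, relaxed molecules of the two sides, with the left-hand side subtracted; neither kind of energy has structures of its own: structures and harmonic frequencies are those of B3LYP-D3(BJ)/def2-SVP; neither the level nor the medium changes: each number is a reaction energy at B3LYP-D3(BJ)/def2-SVP in the gas phase; free energy is meant at 298.15 K, with each molecule as an ideal gas at 1 atm; two molecules end as one in both reactions: translation and rotation are given up for vibration, a loss of entropy that the free energy counts and the electronic energy does not.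

In electronic energy the reaction energy of the ethyl member is -69.4 kcal/mol and that of the trifluoromethyl member -76.3 kcal/mol: the trifluoromethyl member is lower in reaction energy by 6.9 kcal/mol.

The ethyl member has a reaction energy of -51.8 kcal/mol in free energy, the trifluoromethyl member one of -59.9 kcal/mol: the trifluoromethyl member is lower in reaction energy by 8.1 kcal/mol.

Run the trifluoromethyl member's reaction forwards and the ethyl member's backwards, on paper: the energy of that exchange is the trifluoromethyl member's reaction energy less the ethyl member's.

Between electronic energy and free energy the shifts in reaction energy are +17.6 kcal/mol for the ethyl member, +16.4 kcal/mol for the trifluoromethyl member; the difference reads -6.9 kcal/mol in electronic energy and -8.1 kcal/mol in free energy and so changes by 1.2 kcal/mol.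

For this class the count runs over 545 pairs, which draw on 374 reactions: by size, reaction energies shift by 17.7 kcal/mol in the median and differences change by 0.7 kcal/mol; eight in ten differences change by no more than 1.6 kcal/mol; for the 468 pairs that can be ranked in electronic energy, the ranking in free energy is the same in 429, reversed in none and too close to call in 39; this pair was itself counted.

If the pair is a new one of this class, take the difference as it stands in electronic energy and use that value in free energy: eight pairs out of ten stay within 1.6 kcal/mol; the ranking is kept in 429 of 468 ranked pairs; single reaction energies are shifted at least twice as much, 17.7 kcal/mol against 0.7 kcal/mol in the median; whether the harmonic treatment is right in itself, these counts do not say.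

The rule, applied to this pair, misses by 1.2 kcal/mol, within the 1.6 kcal/mol allowed; in electronic energy as in free energy, the lower reaction energy belongs to the trifluoromethyl member.

How often such an estimate holds was counted on some computed cases of the class; for further cases it may hold less often.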